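`O=c1o[c:7](C(F)(F)F)[cH:1][cH:6][cH:3]1.[CH:8]#[CH:9]>>O=C1O[C@@:7]2(C(F)(F)F)[CH:1]=[CH:6][C@@H:3]1[CH:8]=[CH:9]2`

`O=c1o[c:7](C(F)(F)F)[cH:1][cH:6][cH:3]1.C[C:9]#[CH:8]>>C[C:9]1=[CH:8][C@H:3]2C(=O)O[C@:7]1(C(F)(F)F)[CH:1]=[CH:6]2`

Taken from left to right as drawn, each of the two reactions is a Diels-Alder reaction of a 2-pyrone with an alkyne.

The hydrogen member and the methyl member share one left-hand partner: a ring of the carbonyl carbon, the ring oxygen, C7, C1, C6 and C3, with the trifluoromethyl group on C7 and the carbonyl carbon joined to C3. The other partner on the left-hand side is ethyne in the hydrogen member, with a hydrogen on each of C8 and C9, and propyne in the methyl member, with a hydrogen on C8 and a methyl group on C9. The right-hand side of each reaction is one bicyclic molecule, and the same bonds change in both. C3-C8 and C7-C9 are new bonds, present on the right-hand side alone. No bond between labelled atoms is lost outright. C1-C7 and C3-C6 drop to single bonds, C6-C1 rises to a double bond, and C8-C9, triple on the left-hand side, is double on the right-hand side. C3 and C7 are bridgehead atoms on the right-hand side; the bridges between them are C6 and C1, C8 and C9, and the carbonyl carbon with the ring oxygen. The one changed group is the substituent on C9: hydrogen in the hydrogen member, methyl in the methyl member. On each side it sits directly on C9, an atom whose bonds change; on the right-hand side that atom is bonded to C7 and C8.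

A difference of 1.0 kcal/mol or less is too close to call; above that, the lower reaction energy is the more negative or less positive one; a reaction energy is, for both members, the difference between the separate, relaxed molecules of the two sides, left-hand side subtracted from right-hand side; the four reaction energies are electronic energies, computed for the gas phase; structures are not part of the comparison: reactants and products are those optimised at B3LYP-D3(BJ)/def2-SVP for both levels. For the reaction energy at M06-2X/def2-TZVP the calculation returns -38.6 kcal/mol for the hydrogen member and -35.7 kcal/mol for the methyl member: a difference of 2.9 kcal/mol, and the hydrogen member lies lower. At ωB97M-V/def2-TZVP, -42.3 kcal/mol is computed as the reaction energy of the hydrogen member, -40.1 kcal/mol as that of the methyl member; the hydrogen member's reaction energy is the lower of the two, by 2.2 kcal/mol. The difference, the methyl member's reaction energy less the hydrogen member's, is what a formal exchange would cost or give: the methyl member's reaction forwards together with the hydrogen member's backwards. Between M06-2X/def2-TZVP and ωB97M-V/def2-TZVP the shifts in reaction energy are -3.7 kcal/mol for the hydrogen member, -4.4 kcal/mol for the methyl member; with its sign, the difference is +2.9 kcal/mol before and +2.2 kcal/mol after the change, 0.7 kcal/mol apart. For this class the count runs over 550 pairs, which draw on 320 reactions: a reaction energy shifts by 4.8 kcal/mol in the median, a difference by 0.5 kcal/mol (sizes only); eight in ten differences change by 0.8 kcal/mol at most; 435 pairs can be ranked at M06-2X/def2-TZVP, and at ωB97M-V/def2-TZVP the ranking is unchanged in 402, reversed in none and lost, as too close, in 33; this pair is one of the pairs counted for the class. Given a further pair from this class, take the difference as it stands at M06-2X/def2-TZVP and use that value at ωB97M-V/def2-TZVP: eight pairs out of ten stay within 0.8 kcal/mol; the ranking is kept in 402 of 435 ranked pairs; for a single reaction energy the median shift is 4.8 kcal/mol: at least twice a difference's 0.5 kcal/mol; the counts compare one setting with the other and give no verdict on either level. This pair: a change of 0.7 kcal/mol in the difference, within the 0.8 kcal/mol that covers eight pairs in ten; and the hydrogen member keeps the lower reaction energy from M06-2X/def2-TZVP to ωB97M-V/def2-TZVP.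

How often such an estimate holds was counted on some computed cases of the class; for further cases it may hold less often.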